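Student: In `C[CH:4]=[N+:6]=[N-:1].c1ccc([C:3](c2ccccc2)=[S:2])cc1>>C[C@H:4]1[N:6]=[N:1][C:3](c2ccccc2)(c2ccccc2)[S:2]1`, which bonds have to be made, which have to go, and what sits at the atoms that join?

Tutor: The bonds to be made are C4-S2 and N1-C3. The step drawn here, read from left to right, is a 1,3-dipolar cycloaddition of a diazo compound to a thiocarbonyl group. The other way round in which these two partners could join is not computed here, so this calculation says nothing on which way round is preferred. Let us take the molecules one at a time. One partner, `C[CH:4]=[N+:6]=[N-:1]`, is diazoethane, a chain of C4, N6 and N1 with a formal positive charge on N6 and a formal negative charge on N1. C4 is the carbon end of that chain, and it carries a methyl group and one hydrogen. N1 is the terminal nitrogen. The other partner, `[S:2]=[C:3](c1ccccc1)c1ccccc1`, is thiobenzophenone, in which S2 is double-bonded to C3 and both phenyl groups stand on C3. The new bond C4-S2 joins the diazo carbon to the sulfur, and the new bond N1-C3 joins the terminal nitrogen to the thiocarbonyl carbon. On the other side of the arrow stands a single molecule, `C[C@H:4]1[N:6]=[N:1][C:3](c2ccccc2)(c2ccccc2)[S:2]1`, with a five-membered ring of C4, N6, N1, C3 and S2. C4-N6 drops to a single bond, and S2-C3 drops to a single bond; neither link is lost outright. The product as drawn carries no formal charge. C4 now holds four different groups and is drawn in one configuration. Energies, geometries and harmonic frequencies alike come from B3LYP-D3(BJ)/def2-SVP, gas phase; in this class two molecules become one; both reaction energies are differences between the separate, relaxed molecules of the two sides, product side less reactant side; free energies are for ideal gases at 298.15 K, each species at 1 atm. The correction of this step is +16.2 kcal/mol: its reaction energy is -25.7 kcal/mol in electronic energy and -9.5 kcal/mol in free energy. Two molecules end as one, so free motion has turned into vibration: the entropy term alone comes to +14.0 kcal/mol; the rest of the correction, +2.2 kcal/mol, is zero-point energy and thermal enthalpy. Taking every class together, over 22,021 computed steps in which two molecules become one, none larger than 28 non-hydrogen atoms, the middle one of the corrections is +18.1 kcal/mol; four in five stay between +16.1 kcal/mol and +19.7 kcal/mol; for a step whose class is not counted, that gives: electronic reaction energy plus 18.1 kcal/mol, margin 2.0 kcal/mol. That margin comes from the classes counted, most of them cycloadditions, and does not hold for every class: many steps that join two molecules add only about 15 kcal/mol. Within the class, over 71 counted steps, the correction has its median at +17.6 kcal/mol; +16.5 kcal/mol to +18.5 kcal/mol holds four of five; this step lies under that range. The class's rule gives a further step's reaction energy in free energy as its electronic reaction energy plus 17.6 kcal/mol, give or take 1.1 kcal/mol, that range's farthest reach from its median; a margin here is on the correction alone, not on the reaction energy's own accuracy. This step by the coarser rule: -7.6 kcal/mol, against -9.5 kcal/mol from the calculation, a gap of 1.9 kcal/mol, inside that rule's margin of 2.0 kcal/mol. With the class's median instead, -25.7 kcal/mol plus 17.6 kcal/mol makes -8.1 kcal/mol, 1.4 kcal/mol away from the computed -9.5 kcal/mol, outside the class's margin of 1.1 kcal/mol; on this step the class's rule is the closer of the two. For steps much like this one the more reliable ωB97M-V/def2-TZVP puts the electronic reaction energy about 8 kcal/mol lower than B3LYP-D3(BJ)/def2-SVP does, which would make it about -34 kcal/mol for this step.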